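`[H]/N=[C:7](/C)[CH2:1]/[CH:4]=[NH+:3]\[CH-:2]N`

Student: How high is the barrier when C7 moves from C1 to C2 in `[H]/N=[C:7](/C)[CH2:1]/[CH:4]=[NH+:3]\[CH-:2]N`, and what does the transition state look like?

Tutor: Let me begin with somebody who saw only the drawn structures. The forecaster pictured the step as a carbon group that would travel from one end of a dipolar chain to the other. Here is what anyone can read off the drawing. In the reactant C7 is joined to the methylene carbon C1. C1 sits on C4, then come the positively charged N3 and the negatively charged C2, which bears an amino group. In the product `[H]/N=[C:7](/C)[CH:2](N)[NH:3][CH:4]=[CH2:1]` the bond C7-C1 breaks and the bond C2-C7 forms. C2 is now a tetrahedral carbon, N3 is neutral, and C4-C1 rises to a double bond.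

Now the reasoning toward the guesses. The forecaster reasoned that the imino nitrogen on C7 could take up electron density as C2 approaches. It thought that the amino group on C2 would push density toward the new bond. The forecaster argued that the formal charges vanish in the product, so the product should lie far below the charged reactant. From that release of energy and the high-lying starting dipole, the forecaster inferred that the saddle point should come early. The forming bond should then still be long, and the breaking bond should be only somewhat stretched. The forecaster thought that carrying a carbon across the chain through a bridging arrangement would still cost real energy, so the barrier should be considerable but not extreme.

Then the calculation, beginning with the geometry. The optimised saddle point has C2-C7 at 1.96 Å at the transition state. On this distance, the forecast of 2.30 Å for C2-C7 came out 0.34 Å too long. The bond that has to go starts with C7-C1 at 1.54 Å at the reactant end of the path, and the saddle point shows C7-C1 at 1.65 Å at the transition state. The forecast of 1.95 Å for C7-C1 came out 0.30 Å too long.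

How far have the two bonds come? A word on terms: by bond order is meant the Wiberg bond order in the IAO basis, by charge the IAO charge, at B3LYP-D3(BJ)/def2-SVP. In the computed structure C2-C7 has covered 51% of the way to its product bond order at the transition state, while C7-C1 has covered 17% of the way to its product bond order. Put into one figure, the two forming and breaking bonds have made 34% of their change in bond order on average. As to where the saddle point lies on the path, the blind forecast that the transition state would be early holds: the saddle point is early.

That leaves your question about the height. For the energies, the level is ωB97M-V/def2-TZVP//B3LYP-D3(BJ)/def2-SVP in the gas phase and the energies are given in electronic energy, unless something else is named; a barrier is counted from the minimum at the reactant end of the path. Between its two ends the step has a reaction energy of -32.0 kcal/mol in electronic energy between the minima at the two ends of the path at ωB97M-V/def2-TZVP//B3LYP-D3(BJ)/def2-SVP in the gas phase. The climb from the reactant is a barrier in electronic energy above the minimum at the reactant end of the path at ωB97M-V/def2-TZVP//B3LYP-D3(BJ)/def2-SVP in the gas phase that comes to 19.2 kcal/mol. For this quantity, the blind forecast of 27.0 kcal/mol for the barrier in electronic energy above the minimum at the reactant end of the path at ωB97M-V/def2-TZVP//B3LYP-D3(BJ)/def2-SVP in the gas phase came out 7.8 kcal/mol too high.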